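Start with what the drawing shows, and trust nothing else yet: `CCC[C:2](/[CH:9]=[CH:6]\[CH:5]=[CH:8]\C)=[C:1]=O>>CCC[C:2]1=[CH:9][CH:6]=[CH:5][C@@H:8](C)[C:1]1=O`. C1 is the central carbon of the ketene, doubly bonded to oxygen and to C2. C2 carries the propyl chain and also the unsaturated chain that runs from C9 through C6 and C5 to C8. At the other end of that chain, C8 bears a methyl group and one hydrogen. What has to change? C1-C8 forms. C2-C9 and C6-C5 each rise to a double bond, while C1-C2, C9-C6 and C5-C8 each drop to a single bond. The product as drawn holds a six-membered ring, with C1 doubly bonded to oxygen. As drawn, from left to right, this step is a six-electron ring closure of a dienylketene to a cyclohexa-2,4-dienone.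

The drawing gives no energy, and any energy belongs to a level. The saddle point and the minima on both sides were optimised at B3LYP-D3(BJ)/def2-SVP, and every other level named here is a single point on those geometries. The level is B3LYP-D3(BJ)/def2-SVP in the gas phase and the energies are given in electronic energy, unless something else is named; a barrier is counted from the reactant at its lowest located minimum. Two questions stay open. How high is the barrier at each level? And how far does the number differ from level to level? The differences come first.

What does M06-2X/6-31G(d) do to the barrier? With B3LYP-D3(BJ)/def2-SVP as the reference, M06-2X/6-31G(d)//B3LYP-D3(BJ)/def2-SVP gives a barrier, counted from the reactant at its lowest located minimum, that is 1.9 kcal/mol higher, in electronic energy in the gas phase. And PBE0-D3(BJ)/def2-TZVP, with another functional and another basis set? With B3LYP-D3(BJ)/def2-SVP as the reference, PBE0-D3(BJ)/def2-TZVP//B3LYP-D3(BJ)/def2-SVP moves the barrier, counted from the reactant at its lowest located minimum, by no more than 0.5 kcal/mol, which counts as about the same, in electronic energy in the gas phase. Now test a third functional on the basis set of the geometry's own level: what does ωB97X-D/def2-SVP do? With B3LYP-D3(BJ)/def2-SVP as the reference, ωB97X-D/def2-SVP//B3LYP-D3(BJ)/def2-SVP gives a barrier, counted from the reactant at its lowest located minimum, that is 2.3 kcal/mol higher, in electronic energy in the gas phase. The same functional remains to be tried with another basis set, in ωB97X-D/6-311+G(d,p). With B3LYP-D3(BJ)/def2-SVP as the reference, ωB97X-D/6-311+G(d,p)//B3LYP-D3(BJ)/def2-SVP gives a barrier, counted from the reactant at its lowest located minimum, that is 3.5 kcal/mol higher, in electronic energy in the gas phase.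

A shift says nothing of the height itself, and the sceptic still has to ask for it. The reference case shows a barrier of 8.3 kcal/mol at B3LYP-D3(BJ)/def2-SVP in the gas phase, in electronic energy, above the reactant at its lowest located minimum. Next stands a barrier of 10.2 kcal/mol at M06-2X/6-31G(d)//B3LYP-D3(BJ)/def2-SVP in the gas phase, in electronic energy, above the reactant at its lowest located minimum. After it comes a barrier of 8.8 kcal/mol at PBE0-D3(BJ)/def2-TZVP//B3LYP-D3(BJ)/def2-SVP in the gas phase, in electronic energy, above the reactant at its lowest located minimum. Then the step shows a barrier of 10.6 kcal/mol at ωB97X-D/def2-SVP//B3LYP-D3(BJ)/def2-SVP in the gas phase, in electronic energy, above the reactant at its lowest located minimum. The series closes with a barrier of 11.8 kcal/mol at ωB97X-D/6-311+G(d,p)//B3LYP-D3(BJ)/def2-SVP in the gas phase, in electronic energy, above the reactant at its lowest located minimum.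

One number per level is still missing: what separates the two ends of the path? The reference case carries a -27.4 kcal/mol reaction energy at B3LYP-D3(BJ)/def2-SVP in the gas phase, in electronic energy, between the reactant and the product, each at its lowest located minimum. Next stands a -30.1 kcal/mol reaction energy at M06-2X/6-31G(d)//B3LYP-D3(BJ)/def2-SVP in the gas phase, in electronic energy, between the reactant and the product, each at its lowest located minimum. After it comes a -28.0 kcal/mol reaction energy at PBE0-D3(BJ)/def2-TZVP//B3LYP-D3(BJ)/def2-SVP in the gas phase, in electronic energy, between the reactant and the product, each at its lowest located minimum. Then the step shows a -30.8 kcal/mol reaction energy at ωB97X-D/def2-SVP//B3LYP-D3(BJ)/def2-SVP in the gas phase, in electronic energy, between the reactant and the product, each at its lowest located minimum. The series closes with a -28.2 kcal/mol reaction energy at ωB97X-D/6-311+G(d,p)//B3LYP-D3(BJ)/def2-SVP in the gas phase, in electronic energy, between the reactant and the product, each at its lowest located minimum.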